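Which groups sit at the reacting atoms of `CCC[C:4]#[N+:9][N-:3]/[CH:8]=[CH:6]/C>>CCC[C:4]1=[N:9][N:3]=[CH:8][C@H:6]1C`? A propyl group stands on C4, and a methyl group and one hydrogen stand on C6.

The step drawn here, read from left to right, is a 1,5-electrocyclisation of an N-vinyl nitrile imine.

What is each molecule? The reactant `C/[CH:6]=[CH:8]/[N-:3][N+:9]#[C:4]CCC` is an open chain. C4 is triple-bonded to N9, which bears the positive charge; N9 is joined to N3, which bears the negative charge; N3 is joined to C8, and C8 is double-bonded to C6. The product `CCCC1=NN=C[C@H]1C` is an uncharged five-membered ring of three carbons and two adjacent nitrogens.

Which bonds differ between the two sides? C4-C6 forms and closes the ring; it is the one new bond, and no bond is gone. C4-N9 is triple in the reactant and double in the product. C8-C6 drops to a single bond, and N3-C8 rises to a double bond.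

What does C6 carry in the product? Its four partners are C4, C8, the methyl group and the hydrogen, and the product is drawn with one configuration at this centre.

The geometries come from B3LYP-D3(BJ)/def2-SVP and stay the same at both levels; each reaction energy is taken between the reactant and the product, each at its lowest located minimum; the energies are electronic, in the gas phase. This step's reaction energy reads -35.4 kcal/mol at B3LYP-D3(BJ)/def2-SVP and -47.7 kcal/mol at ωB97M-V/def2-TZVP, a shift of -12.3 kcal/mol. For this class (153 counted steps), the same change of level shifts the reaction energy by -11.4 kcal/mol in the median, by -12.7 kcal/mol to -10.4 kcal/mol in eight of ten; this step is among those counted and lies inside that span. For a further step of this class, the estimate of the reaction energy at ωB97M-V/def2-TZVP is the value at B3LYP-D3(BJ)/def2-SVP less 11.4 kcal/mol; 1.3 kcal/mol is the margin (how far that span reaches from its median); the margin is on the shift between the two levels alone, not on how accurate either level is. Worked on this step, -35.4 kcal/mol less 11.4 kcal/mol makes -46.8 kcal/mol, against -47.7 kcal/mol at ωB97M-V/def2-TZVP; the two values lie 0.9 kcal/mol apart, inside the margin; the rule aside, 12.3 kcal/mol separates the value at B3LYP-D3(BJ)/def2-SVP from the value at ωB97M-V/def2-TZVP.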